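`C1CC1[NH2+:7][BH3-:3].[CH2:4]=[O:8]>>C1CC1[NH:7][BH2:3].[CH3:4][OH:8]`

`C1CC1[NH2+:7][BH3-:3].C[CH:4]=[O:8]>>C1CC1[NH:7][BH2:3].C[CH2:4][OH:8]`

The two reactions shown share their class: either one, taken from left to right as drawn, is a transfer of two hydrogens from an amine borane to a carbonyl group.

One group on C4 separates the two: the hydrogen member has a hydrogen there, the methyl member a methyl group. The left-hand side of each reaction holds the same amine borane, a cyclopropyl ring on N7, with H7 on N7, H3 on B3, a formal plus on N7 and a formal minus on B3, beside a carbonyl compound with its C4-O8 double bond. The right-hand side holds a neutral boron-nitrogen compound, N7 joined to B3, and an alcohol. In both members, the right-hand side has two bonds that the left-hand side lacks, H7-O8 and H3-C4. H7-N7 and B3-H3 are gone, and C4-O8 drops to a single bond. On the left, the varied group sits on C4, an atom whose bonds change, as a neighbour of O8. On the right, it sits on C4 again, now beside H3, with O8 bearing the former H7.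

Lower means further towards the negative; at 1.0 kcal/mol or less apart, two reaction energies are too close to call; both reaction energies are defined alike: the difference between the separate, relaxed molecules of the two sides, with the left-hand side subtracted; neither the kind of energy nor the medium changes: each number is an electronic reaction energy in the gas phase; structures are not part of the comparison: reactants and products are those optimised at B3LYP-D3(BJ)/def2-SVP for both levels.

At M06-2X/def2-TZVP, -29.8 kcal/mol is computed as the reaction energy of the hydrogen member, -24.0 kcal/mol as that of the methyl member: a difference of 5.8 kcal/mol, and the hydrogen member lies lower.

At ωB97M-V/def2-TZVP the hydrogen member shows a reaction energy of -27.5 kcal/mol, the methyl member one of -21.7 kcal/mol; the difference comes to 5.8 kcal/mol, and the lower value belongs to the hydrogen member.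

On paper, the methyl member's reaction forwards and the hydrogen member's backwards add up to an exchange, whose energy is the methyl member's reaction energy less the hydrogen member's.

Putting ωB97M-V/def2-TZVP in place of M06-2X/def2-TZVP shifts the hydrogen member's reaction energy by +2.3 kcal/mol and the methyl member's by +2.3 kcal/mol; the difference is +5.8 kcal/mol both times: unchanged to the tenth.

For this class the count runs over 271 pairs, which draw on 249 reactions: the median sizes are 2.3 kcal/mol for the shift of a reaction energy and 0.1 kcal/mol for the change of a difference; in eight pairs out of ten the change stays at 0.3 kcal/mol or less; of 196 pairs with a lower member at M06-2X/def2-TZVP, that member is still the lower at ωB97M-V/def2-TZVP in 191, the other one in none, and the call is too close in 5; this pair was itself counted.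

Looking ahead to the next pair of this class, carry the difference at M06-2X/def2-TZVP over unchanged; eight times out of ten the difference at ωB97M-V/def2-TZVP lies within 0.3 kcal/mol of that; the ranking is kept in 191 of 196 ranked pairs; one reaction energy alone shifts by 2.3 kcal/mol in the median, at least double the 0.1 kcal/mol of a difference; agreement between the two settings is counted; the accuracy of either level is a separate matter.

The rule holds exactly here: the difference is the same to the tenth at both settings; and the hydrogen member keeps the lower reaction energy from M06-2X/def2-TZVP to ωB97M-V/def2-TZVP.

How often such an estimate holds was counted on some computed cases of the class; for further cases it may hold less often.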